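I take the drawing as it stands: `Cc1ccc([C:4](=[O:5])[CH:6]=[C:9]=[O:7])cc1.FC(F)(F)[CH:2]=[O:10]>>Cc1ccc([C:4]2=[CH:6][C:9](=[O:7])[O:10][C@@H:2](C(F)(F)F)[O:5]2)cc1`.

The forecaster pictured O5, C4, C6 and C9 as one conjugated chain. It reasoned that C2 and O10 would supply the other two ring atoms.

As drawn, from left to right, this step is a [4+2] cycloaddition of an alpha-oxoketene with a carbonyl compound to a 1,3-dioxin-4-one.

Partner A is `Cc1ccc([C:4](=[O:5])[CH:6]=[C:9]=[O:7])cc1`, which bears C4, O5, C6, O7 and C9, and partner B is `[O:10]=[CH:2]C(F)(F)F`, which bears C2 and O10.

I read the structures before I go on. Partner A carries a ketone at C4, and C4 is joined to C6. C6 is double-bonded to C9, and C9 is double-bonded to O7. Partner B is an aldehyde with a trifluoromethyl group on C2. Two bonds form: O5-C2 and C9-O10. C2-O10 drops to a single bond. O5-C4 drops to a single bond. C6-C9 drops to a single bond. C4-C6 rises to a double bond. The product is drawn with a six-membered ring. The ring runs O5, C2, O10, C9, C6, C4 and back to O5. O7 stays on C9 as a carbonyl oxygen.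

Now the reasoning from the structures alone. The forecaster reasoned that O10 should be the nucleophilic end of partner B. It reasoned that C9 should be the most electrophilic atom of the chain. The forecaster concluded that O10 and C9 should come into close contact at the transition state. The forecaster expected the trifluoromethyl group to drain charge from C2. It argued that C2 should then accept O5 readily. It expected a stretched contact at O5-C2 all the same. The forecaster thought the two partners were polarised in complementary directions. It judged the ketene to be very reactive. It assumed that the complex had already paid the entropic penalty in large part. It concluded that all this should ease the climb from the complex. The forecaster concluded that the transition state should be central.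

I write that down and leave it there. From here on I read the calculation, one item at a time.

What follows is free energy (low modes after Grimme, 1 atm) at ωB97M-V/def2-TZVP on geometries from B3LYP-D3(BJ)/def2-SVP in the gas phase wherever nothing else is named, with each barrier counted from the complex of the two partners. Bond orders are Wiberg bond orders in the IAO basis and charges are IAO charges, at B3LYP-D3(BJ)/def2-SVP.

I begin with the orbitals of the two partners. The gap from the HOMO of partner B to the LUMO of partner A at B3LYP-D3(BJ)/def2-SVP, 6.5 eV, is larger than the gap from the HOMO of partner A to the LUMO of partner B at B3LYP-D3(BJ)/def2-SVP, 4.8 eV.

Next, the height of the step. The calculation gives a barrier of 10.6 kcal/mol in free energy (low modes after Grimme, 1 atm) above the complex of the two partners at ωB97M-V/def2-TZVP//B3LYP-D3(BJ)/def2-SVP in the gas phase. The blind forecast of 14.0 kcal/mol for the barrier in free energy (low modes after Grimme, 1 atm) above the complex of the two partners at ωB97M-V/def2-TZVP//B3LYP-D3(BJ)/def2-SVP in the gas phase came out 3.4 kcal/mol too high. For the path from end to end I get a -21.3 kcal/mol reaction energy in free energy (low modes after Grimme, 1 atm) between the minima at the two ends of the path at ωB97M-V/def2-TZVP//B3LYP-D3(BJ)/def2-SVP in the gas phase.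

Now the geometry, one contact at a time. I start with the ketone oxygen of partner A and the carbon of partner B. The optimised structure has O5-C2 measuring 2.05 Å at the transition state. The forecast of 2.30 Å for O5-C2 came out 0.25 Å too long.

The second contact joins the aldehyde oxygen to the ketene carbon. Here the saddle point shows C9-O10 measuring 2.19 Å. The forecast of 1.95 Å for C9-O10 came out 0.24 Å too short.

For scale I go to the product, with O5-C2 measuring 1.41 Å at the product end of the path and C9-O10 measuring 1.39 Å.

How far have the bonds come? The transition state carries an O5-C2 bond order of 0.24 at the transition state and a C9-O10 bond order of 0.15. The bonds of the two partners stand there with a C2-O10 bond order of 1.71 and an O5-C4 bond order of 1.57. The chain of partner A holds a C4-C6 bond order of 1.18, a C6-C9 bond order of 1.49 and a C9-O7 bond order of 2.09.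

O5-C2 stands at 22% of its change in bond order, and C9-O10 stands at 15% of its change in bond order. On average the two forming bonds stand at 18% of their change in bond order.

Now the place of the saddle point on the path. The blind forecast that the transition state would be central does not hold: the transition state is early.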